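The bonds to account for in `C[n:8]1[n:7][n:9][c:2](-c2ccc(C3CCC3)cc2)[n:5]1>>C[N-:8][N+:5]#[C:2]c1ccc(C2CCC2)cc1.[N:7]#[N:9]` are two, C2-N9 and N8-N7, and both break; the product side holds no new connection between atoms that are unbonded on the reactant side.

The step drawn here, read from left to right, is a loss of dinitrogen from a 2-substituted tetrazole to a nitrile imine.

The reactant, `C[n:8]1[n:7][n:9][c:2](-c2ccc(C3CCC3)cc2)[n:5]1`, is a five-membered ring of four nitrogen atoms and one carbon atom, joined in the sequence N8, N7, N9, C2, N5 and back to N8. N8 carries a methyl group, and C2 carries a phenyl ring whose para position bears a cyclobutyl group; N7, N9 and N5 carry no substituent. The product side consists of two separate molecules. One is the open chain `C[N-:8][N+:5]#[C:2]c1ccc(C2CCC2)cc1`, in which N5 stands between N8 and C2, with a formal negative charge on N8 and a formal positive charge on N5. The two charges cancel, so that molecule is neutral, as the reactant is. The other is `[N:7]#[N:9]`, dinitrogen, whose two atoms are N7 and N9. C2-N5, a ring bond of the reactant, is drawn as a triple bond in the chain, and N7-N9, also a ring bond, is drawn as a triple bond in dinitrogen. The nitrogen partners of C2 are N9 and N5 on the reactant side, and N5 alone on the product side; those of N8 are N7 and N5 on the reactant side, and N5 alone on the product side.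

By reaction energy is meant the difference between the separate, relaxed molecules of the two sides; all energies are electronic energies in the gas phase; one set of geometries, optimised at B3LYP-D3(BJ)/def2-SVP, serves both levels. For this step the calculation gives a reaction energy of 28.0 kcal/mol at B3LYP-D3(BJ)/def2-SVP and of 20.4 kcal/mol at B3LYP-D3(BJ)/def2-TZVP: a shift of -7.6 kcal/mol. Among the 274 steps counted for this class, shifts run from -7.6 kcal/mol to -6.4 kcal/mol in eight cases of ten, with a median of -7.1 kcal/mol; this step, one of those counted, lies at the lower end of that span. Given a further step of the class, its reaction energy at B3LYP-D3(BJ)/def2-SVP less 7.1 kcal/mol stands for the one at B3LYP-D3(BJ)/def2-TZVP; 0.7 kcal/mol is the margin, as far as that span reaches from the median; the margin tells how well the one level can stand in for the other in this class, not how accurate either is. For this step the rule yields 28.0 kcal/mol less 7.1 kcal/mol, that is 20.9 kcal/mol; at B3LYP-D3(BJ)/def2-TZVP the calculation gives 20.4 kcal/mol, a gap of 0.5 kcal/mol, inside the margin.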